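Look at what sits on the reacting atoms. In the alkyne `[CH:2]#[C:1]C(F)(F)F`, C1 carries the trifluoromethyl group and C2 carries a hydrogen. In `Cl[B:9]([Cl:5])c1ccccc1`, B9 carries a phenyl group and two chlorines, and one of those chlorines is labelled Cl5. Written out with labels, the step is `FC(F)(F)[C:1]#[CH:2].Cl[B:9](c1ccccc1)[Cl:5]>>FC(F)(F)/[C:1](=[CH:2]/[B:9](Cl)c1ccccc1)[Cl:5]`.

The step drawn here, read from left to right, is a haloboration of an alkyne, boron and the halogen adding to one side over four centres. Reading across the arrow, I count two new bonds: C2-B9 forms and C1-Cl5 forms. One bond goes, as B9-Cl5 breaks. The triple bond C2-C1 on the left is drawn as a double bond on the right. In the product, C1 holds the trifluoromethyl group and Cl5, while C2 holds the hydrogen and the boron. That boron keeps its phenyl group and its other chlorine. As drawn, Cl5 and B9 stand on the same side of the double bond.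

A chemist planning this addition wants to ask two things. How high is the barrier to get there? And how far does that figure differ from one level of theory to another?

The saddle point and the minima on both sides were optimised at B3LYP-D3(BJ)/def2-SVP. For the energies that come next, here the level is B3LYP-D3(BJ)/def2-SVP in the gas phase, energies are told in electronic energy and a barrier is measured from the separated molecules, save where something else is named. On those structures the calculation arrives at a 21.7 kcal/mol barrier above the separated molecules, in electronic energy at B3LYP-D3(BJ)/def2-SVP in the gas phase. Single points on the same structures come next, and the first of them gives a 27.9 kcal/mol barrier above the separated molecules, in electronic energy at M06-2X/def2-TZVP//B3LYP-D3(BJ)/def2-SVP in the gas phase. The second single point gives a 27.2 kcal/mol barrier above the separated molecules, in electronic energy at ωB97X-D/6-311+G(d,p)//B3LYP-D3(BJ)/def2-SVP in the gas phase.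

What about the product side, once the chlorine has moved across from boron to carbon? Here the optimised structures give a reaction energy that comes to -22.7 kcal/mol between the separate, relaxed molecules of the two sides, in electronic energy at B3LYP-D3(BJ)/def2-SVP in the gas phase. The first single point has a reaction energy that comes to -19.1 kcal/mol between the separate, relaxed molecules of the two sides, in electronic energy at M06-2X/def2-TZVP//B3LYP-D3(BJ)/def2-SVP in the gas phase. The second has a reaction energy that comes to -20.6 kcal/mol between the separate, relaxed molecules of the two sides, in electronic energy at ωB97X-D/6-311+G(d,p)//B3LYP-D3(BJ)/def2-SVP in the gas phase.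

Back to the barrier, and to the gap between each single point and the level that found the structures. How wide is that gap, level by level? Taking the same order as before, with B3LYP-D3(BJ)/def2-SVP as the reference, M06-2X/def2-TZVP//B3LYP-D3(BJ)/def2-SVP gives a barrier, counted from the separated molecules, that is 6.2 kcal/mol higher, in electronic energy in the gas phase. For the remaining level, with B3LYP-D3(BJ)/def2-SVP as the reference, ωB97X-D/6-311+G(d,p)//B3LYP-D3(BJ)/def2-SVP gives a barrier, counted from the separated molecules, that is 5.5 kcal/mol higher, in electronic energy in the gas phase.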